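The forecaster thought of a linear dipole and an internal triple bond on its first look at the two structures. Written out with its labelled atoms, the reaction is `C[C:3]#[N+:1][N-:2]c1ccccc1.C[C:9]#[C:6]CO>>C[c:3]1[n:1][n:2](-c2ccccc2)[c:6](CO)[c:9]1C`.

The step drawn here, read from left to right, is a 1,3-dipolar cycloaddition of a nitrile imine to an alkyne.

Partner A is `C[C:3]#[N+:1][N-:2]c1ccccc1`, which bears N1, N2 and C3, and partner B is `C[C:9]#[C:6]CO`, which bears C6 and C9. Partner A carries a methyl group on C3 and a phenyl group on N2. Partner B carries a methyl group on C9 and a hydroxymethyl group on C6. The bonds C3-C9 and N2-C6 must form. The molecule drawn on the right holds a ring of five atoms, and a phenyl group stays attached to that ring.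

Where on the path should the transition state lie? The forecaster expected a strongly exothermic step, driven by the new ring and by the exchange of two pi bonds for two sigma bonds. It reasoned that the transition state should therefore sit early. Both forming bonds should still be long at that point, and the alkyne should be only slightly bent.

How should the two forming bonds differ? The forecaster judged C3 to be the more reactive end of the dipole. It reasoned that the phenyl group on N2 would make the nitrogen end the slower one. The forecaster assumed that the alkyl groups on the alkyne would polarise the triple bond only weakly. It concluded that the dipole would decide the matter and that C3-C9 should be shorter than N2-C6 at the transition state.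

How high should the barrier be? The forecaster reasoned that the alkyl groups on both alkyne carbons would raise its orbital energies only mildly. It expected crossing from the weakly bound complex to need a clear climb, and it ruled out a very low barrier.

The geometry comes first among the computed results. For the carbon-carbon bond, the calculation places C3-C9 at 2.23 Å at the transition state. The forecast of 2.22 Å for C3-C9 was 0.01 Å too short, which counts as a hit. The second forming bond stands with N2-C6 at 2.58 Å. The forecast of 2.38 Å for N2-C6 was 0.20 Å too short. For scale, the path ends with C3-C9 at 1.43 Å at the product end of the path and N2-C6 at 1.38 Å.

Bond orders are the next measure to take. The charges are IAO charges and the bond orders are of Wiberg's kind, in the IAO basis, at B3LYP-D3(BJ)/def2-SVP. The two new links show C3-C9 with a bond order of 0.26 at the transition state and N2-C6 with a bond order of 0.15. Inside the partners stand C3-N1 with a bond order of 2.11 and C9-C6 with a bond order of 2.53. C3-C9 has made 20% of its change in bond order, and N2-C6 has made 12% of its change in bond order. On average the two forming bonds stand at 16% of their change in bond order. The path runs in one stage, and along the path C3-C9 changes before N2-C6. The blind forecast that the transition state would be early holds: this is an early transition state.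

Which pair of frontier orbitals lies closest across the two partners? Partner A has the HOMO of partner A at -5.4 eV at B3LYP-D3(BJ)/def2-SVP and the LUMO of partner A at -1.0 eV at B3LYP-D3(BJ)/def2-SVP. Partner B has the HOMO of partner B at -7.0 eV at B3LYP-D3(BJ)/def2-SVP and the LUMO of partner B at 0.7 eV at B3LYP-D3(BJ)/def2-SVP. The gap from the HOMO of partner A to the LUMO of partner B at B3LYP-D3(BJ)/def2-SVP, 6.1 eV, and the gap from the HOMO of partner B to the LUMO of partner A at B3LYP-D3(BJ)/def2-SVP, 6.0 eV, are about the same.

What does the approach cost in energy? Energies are given in electronic energy at PBE0-D3(BJ)/def2-TZVP//B3LYP-D3(BJ)/def2-SVP in the gas phase, unless something else is named, and a barrier is counted from the complex of the two partners. The electronic distortion energy of partner B at B3LYP-D3(BJ)/def2-SVP in the gas phase, 8.2 kcal/mol, is smaller than that of partner A, 11.4 kcal/mol. Set against these distortions stands an electronic interaction energy of -21.6 kcal/mol between the two distorted partners at the transition state at B3LYP-D3(BJ)/def2-SVP in the gas phase. The whole path carries a reaction energy of -99.5 kcal/mol in electronic energy between the minima at the two ends of the path at PBE0-D3(BJ)/def2-TZVP//B3LYP-D3(BJ)/def2-SVP in the gas phase.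

That leaves the height of the pass. The barrier in electronic energy above the complex of the two partners in the gas phase, always with the saddle point and the minima on both sides as optimised at B3LYP-D3(BJ)/def2-SVP, comes to 11.3 kcal/mol at B3LYP-D3(BJ)/def2-SVP, 12.4 kcal/mol at B3LYP/6-31G(d), 12.6 kcal/mol at M06-2X/6-31G(d), 15.4 kcal/mol at ωB97X-D/def2-TZVP and 11.5 kcal/mol at PBE0-D3(BJ)/def2-TZVP. The blind forecast of 13.5 kcal/mol for the barrier in electronic energy above the complex of the two partners at PBE0-D3(BJ)/def2-TZVP//B3LYP-D3(BJ)/def2-SVP in the gas phase was 2.0 kcal/mol too high, which counts as a hit.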